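`c1cc([C@H:4]([CH:7]=[CH2:5])[S:3][C:2]#[N:6])co1>>c1cc(/[CH:4]=[CH:7]/[CH2:5][N:6]=[C:2]=[S:3])co1`

`C1CCC([C@@H:4]([CH:7]=[CH2:5])[S:3][C:2]#[N:6])C1>>C1CCC(/[CH:4]=[CH:7]/[CH2:5][N:6]=[C:2]=[S:3])C1`

The two reactions drawn here belong to one class: read from left to right, each is a [3,3]-sigmatropic rearrangement of an allylic cyanate or thiocyanate to an isocyanate or isothiocyanate.

What stays the same in both reactions is the reacting core: a thiocyanate group and a vinyl group on one carbon. In each reactant, C4 carries one hydrogen, the sulfur S3 and the vinyl carbon C7; S3 is joined to C2, which is triply bonded to N6, and C7 is doubly bonded to the terminal methylene carbon C5. In the same step of each reaction, the new bond N6-C5 forms and S3-C4 breaks. The reacting atoms form a ring of six atoms at the transition state. As drawn, C4-C7 rises to a double bond, C7-C5 drops to a single bond and C2-S3 rises to a double bond, while N6-C2, triple in the reactant, is double in the product. The one group that is changed stands directly on C4, an atom that loses a bond. The 3-furyl member carries there a furan ring, attached through a ring carbon that is not next to the oxygen; the cyclopentyl member carries a saturated ring of five carbons. Each product is an isothiocyanate: N6 is bonded to C5 and doubly bonded to C2, and the changed group stands on the trans alkene carbon C4.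

Both members' barriers are counted from the reactant at its lowest located minimum; a gap is called only where it is larger than 1.0 kcal/mol; the geometries come from the gas phase for both media; the numbers compared are electronic energies at B3LYP-D3(BJ)/def2-SVP. For the 3-furyl member the barrier in the gas phase is 11.6 kcal/mol, for the cyclopentyl member it is 16.3 kcal/mol; between the two lies a gap of 4.7 kcal/mol, the 3-furyl member being the lower. In a conductor-like polarizable continuum model of toluene one finds a barrier of 10.6 kcal/mol for the 3-furyl member and of 15.8 kcal/mol for the cyclopentyl member; the 3-furyl member's is the lower by 5.2 kcal/mol. The barriers move by -1.0 kcal/mol for the 3-furyl member and by -0.5 kcal/mol for the cyclopentyl member between the gas phase and the conductor-like model of toluene; the gap, the cyclopentyl member's barrier less the 3-furyl member's, goes from +4.7 kcal/mol to +5.2 kcal/mol: a move of 0.5 kcal/mol. For the 206 pairs counted in this class, which 148 reactions make up, barriers move by 0.6 kcal/mol in the median, gaps by 0.4 kcal/mol, each taken without its sign; in eight of ten pairs the gap moves by 1.1 kcal/mol at most; among the 141 pairs with a called gap in the gas phase the order is the same in the conductor-like model of toluene for 137, the other way round for none and too close to call for 4; this pair is one of those counted. With a further pair of the class in view, the gap in the conductor-like model of toluene is usually found within 1.1 kcal/mol of the gap in the gas phase; the barriers themselves move somewhat further: 0.6 kcal/mol in the median against 0.4 kcal/mol, less than twice as far; these numbers leave aside how near the continuum model comes to the truth. For this pair the gap's move is 0.5 kcal/mol: within the 1.1 kcal/mol that covers eight cases of ten; the 3-furyl member has the lower barrier in the gas phase and in the conductor-like model of toluene alike: the order holds.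

How often such an estimate holds was counted on some computed cases of the class; for further cases it may hold less often.

B3LYP-D3(BJ)/def2-SVP puts the gas-phase barriers too low: on the same geometries ωB97M-V/def2-TZVP gives 22.0 kcal/mol for the 3-furyl member and 24.8 kcal/mol for the cyclopentyl member.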